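In `C[C:8](=O)[N:7](C)[C:5](O)=[O:1]>>C[C:8](=O)[O:1]/[C:5](O)=[N:7]/C`, which bonds have to be made and broken, and how high is the barrier of this step?

This step is classed by the bonds that change in it: a carbon-oxygen bond forms, a carbon-nitrogen bond breaks, a carbon-nitrogen single bond becomes a double bond and a carbon-oxygen double bond becomes a single bond; the other members are steps that start from one molecule, taken from two public data sets and computed anew, that share this pattern. Of a structure only the changing bonds, and which of them have an atom in common, decide on membership; 10 non-hydrogen atoms is the largest member's size.

Let us take the molecule atom by atom. The reactant and the product are isomers, each a single open-chain molecule. In the reactant, N7 has three single bonds: to a methyl group, to C8 and to C5. C8 is the carbonyl carbon of an acetyl group, and it bears a methyl group and a doubly bonded oxygen beside N7. C5 is the carbon of a carboxyl group, and it bears a hydroxyl group and the doubly bonded O1 beside N7. O1 has C5 as its one neighbour, and N7 is the one link between C8 and C5.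

C8-O1 forms and C8-N7 breaks in the same step, while C5-N7 rises to a double bond and C5-O1 drops to a single bond. At the saddle point the reacting atoms C8, O1, C5 and N7 form a ring of four atoms. In the product, O1 is the bridge between the acetyl group and C5, and N7 bears its methyl group and the double bond to C5.

Both barriers are electronic energies in the gas phase, counted from the minimum at the reactant end of the path, on geometries from B3LYP-D3(BJ)/def2-SVP. From M06-2X/def2-TZVP to ωB97M-V/def2-TZVP this step's barrier goes from 45.8 kcal/mol to 43.8 kcal/mol: by -2.0 kcal/mol. Eight of ten of the 122 steps of its class computed alike show a move between -3.6 kcal/mol and -1.6 kcal/mol, with a median of -2.3 kcal/mol: this step lies inside that span. To estimate the barrier at ωB97M-V/def2-TZVP of a next step computed alike, take its barrier at M06-2X/def2-TZVP, add the median of the class and keep 1.3 kcal/mol as allowance; eight of ten or more of the counted steps lay inside. With nothing added this step's barriers at M06-2X/def2-TZVP and at ωB97M-V/def2-TZVP lie 2.0 kcal/mol apart; the sum with the median, 43.5 kcal/mol, is 0.3 kcal/mol off, within the allowance. This step belongs to the 122 steps counted.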